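The bonds that have to be made and broken are named by the atom labels of the reaction as drawn: `C[CH:8]=[O:4].N[CH2:2][CH:6](O)[OH:3]>>O[CH:6]=[O:3].C[CH:8]([OH:4])[CH2:2]N`. The class of this step gathers steps that start from two molecules, drawn from a public data set and recomputed at one level, in each of which, as here, a carbon-carbon bond forms, a hydrogen-oxygen bond forms, a carbon-carbon bond breaks, a hydrogen-oxygen bond breaks, a carbon-oxygen single bond becomes a double bond and a carbon-oxygen double bond becomes a single bond. The sorting looks at the changing bonds and at which of them share an atom, at nothing beyond in the molecules; the members hold up to 10 non-hydrogen atoms. The new carbon-carbon bond is C2-C8, and the new hydrogen-oxygen bond is H3-O4. C6-C2 breaks, and O3-H3 breaks. C6-O3 rises to a double bond, and C8-O4 drops to a single bond. The molecule that supplies C8 and O4 is acetaldehyde, `C[CH:8]=[O:4]`: C8 bears a methyl group and a hydrogen besides its double bond to O4. The molecule that supplies the other four reacting atoms is `N[CH2:2][CH:6](O)[OH:3]`, a chain of two carbons. C2 is a methylene carbon that bears an amino group. C6 bears a hydrogen and two hydroxyl groups; O3 with H3 is one of these, and the other hydroxyl group carries no label. At the saddle point the reacting atoms C2, C6, O3, H3, O4 and C8 form a ring of six atoms. Two molecules stand on the product side. One is formic acid, `[O:3]=[CH:6]O`, in which C6 now carries a double bond to O3. The other is `C[CH:8]([OH:4])[CH2:2]N`, an amino alcohol with a new hydroxyl group on C8, made of O4 and H3, and with C2 now bonded to C8. In this class two molecules meet at the saddle point; level, geometries and harmonic frequencies: B3LYP-D3(BJ)/def2-SVP; ideal gases, 298.15 K, 1 atm each; barriers count from the separated molecules. Zero-point energy, thermal enthalpy and entropy all change on the way up; the first two changes, and minus the temperature times the third, make the electronic barrier a free energy of activation. A correction of +9.9 kcal/mol leads from this step's barrier of 52.8 kcal/mol in electronic energy to 62.7 kcal/mol in free energy. Two molecules become one unit at the saddle point, so free motion turns into vibration: the entropy term alone comes to +12.6 kcal/mol. Over 109 counted steps of the class: a median correction of +10.8 kcal/mol, +9.4 kcal/mol to +12.7 kcal/mol for four in five; this step's correction lies inside that range. On a further step of the class add 10.8 kcal/mol to the electronic barrier and keep a margin of 1.9 kcal/mol: that held in at least four of five counted steps. The rule's answer for this step is 63.6 kcal/mol, the calculated barrier 62.7 kcal/mol; they part by 0.9 kcal/mol: inside the margin. This step's electronic barrier is better taken from ωB97M-V/def2-TZVP, which on the same geometries gives 62.6 kcal/mol.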